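What barrier, what lengths for the two new bonds and what kind of transition state belong to the step `COC(=O)[N:3]=[N+:8]=[N-:2].C[C:5](Oc1ccccc1)=[CH2:6]>>COC(=O)[N:3]1[N:8]=[N:2][CH2:6][C@:5]1(C)Oc1ccccc1`?

The forecaster saw the structures, the bonds that change, the level, the medium and the question, and it saw no number of the calculation. As drawn, from left to right, this step is a 1,3-dipolar cycloaddition of an azide to an alkene. Partner A is `COC(=O)[N:3]=[N+:8]=[N-:2]`, which bears N2, N3 and N8, and partner B is `[CH2:6]=[C:5](C)Oc1ccccc1`, which bears C5 and C6. In partner A the ester group stands on N3, N8 is the central nitrogen and N2 is the free terminal nitrogen. In partner B the carbon C5 carries the methyl and phenoxy groups, and C6 is the methylene end. Two bonds form, N3-C5 and N2-C6. The ring of the product is five-membered and runs through N3, N8, N2, C6 and C5.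

From these structures the forecaster reasoned that the ester group would pull electron density out of partner A and lower its empty frontier orbital. It reasoned that the phenoxy group would push density into partner B and raise its filled frontier orbital. The forecaster expected partner B to donate into partner A. It expected the largest lobe of the filled orbital on C6 and the largest lobe of the empty orbital on N2. The forecaster inferred that the N2-C6 contact would dominate the early interaction and would be the shorter of the two at the transition state. It judged that the N3-C5 contact would be electronically secondary and would lag with the longer distance. The forecaster argued that the matched partners and the stabilising oxygen on C5 would ease the climb from the complex. The forecaster assumed that the complex would already have the partners arranged for that climb. The forecaster concluded that the transition state would be central because one bond would be advanced, one would lag and the double bond would be only partly converted.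

Now the calculation, beginning with the saddle point itself. The charges are IAO charges and the bond orders are of Wiberg's kind, in the IAO basis, at B3LYP-D3(BJ)/def2-SVP. The saddle point has a single imaginary frequency of 288i cm-1, and the path runs in one stage. For the contact at the ester-bearing nitrogen, the optimised structure has N3-C5 measuring 2.42 Å at the transition state, and the forecast of 2.50 Å for N3-C5 was 0.08 Å too long, which counts as a hit. At the methylene end the same structure has N2-C6 measuring 2.00 Å; the forecast of 2.05 Å for N2-C6 was 0.05 Å too long, which counts as a hit. The finished ring, for comparison, has N3-C5 measuring 1.47 Å at the product end of the path and N2-C6 measuring 1.47 Å.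

The next question is the height of the climb. Unless the sentence names something else, read every energy as electronic energy at ωB97M-V/def2-TZVP on geometries from B3LYP-D3(BJ)/def2-SVP in the gas phase and every barrier as measured from the complex of the two partners. With the saddle point and the minima on both sides kept as optimised at B3LYP-D3(BJ)/def2-SVP, the barrier in electronic energy above the complex of the two partners in the gas phase comes to 19.3 kcal/mol at B3LYP-D3(BJ)/def2-SVP, 26.4 kcal/mol at M06-2X/def2-TZVP, 22.9 kcal/mol at ωB97X-D/6-311+G(d,p), 24.4 kcal/mol at ωB97X-D/def2-TZVP and 24.2 kcal/mol at ωB97M-V/def2-TZVP. The blind forecast of 16.0 kcal/mol for the barrier in electronic energy above the complex of the two partners at ωB97M-V/def2-TZVP//B3LYP-D3(BJ)/def2-SVP in the gas phase was 8.2 kcal/mol too low.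

The two partners at the saddle point come next. On the cost of reshaping them, the electronic distortion energy of partner B at B3LYP-D3(BJ)/def2-SVP in the gas phase, 11.6 kcal/mol, is smaller than that of partner A, 27.0 kcal/mol. Against this stands an electronic interaction energy of -27.6 kcal/mol between the two distorted partners at the transition state at B3LYP-D3(BJ)/def2-SVP in the gas phase. In the frontier orbitals, the gap from the HOMO of partner B to the LUMO of partner A at B3LYP-D3(BJ)/def2-SVP, 4.8 eV, is smaller than the gap from the HOMO of partner A to the LUMO of partner B at B3LYP-D3(BJ)/def2-SVP, 7.8 eV. Charge passes between the two molecules on the way up: partner A has taken up 0.27 e of charge at the transition state, and partner B has given up 0.27 e of charge at the transition state. Over the whole path the calculation reports a reaction energy of -24.6 kcal/mol between the minima at the two ends of the path, in electronic energy at ωB97M-V/def2-TZVP//B3LYP-D3(BJ)/def2-SVP in the gas phase.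

The remaining question is how far each bond has come at the saddle point. The two new contacts show N3-C5 with a bond order of 0.17 at the transition state and N2-C6 with a bond order of 0.45. Among the bonds already present, the structure has N3-N8 with a bond order of 1.30, C5-C6 with a bond order of 1.42 and N8-N2 with a bond order of 2.08. Along the path N3-C5 lags behind N2-C6. Turning to the motion of the atoms, of the stretching of the two forming bonds in the imaginary mode, N2-C6 makes up 82%. N3-C5 stands at 18% of its change in bond order at the transition state, and N2-C6 stands at 45% of its change in bond order. On average the two forming bonds stand at 32% of their change in bond order. On the look of the transition state, the blind forecast that the transition state would be central does not hold: this is an early transition state.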